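Two bonds to track in `C/[N:3]=[C:9](\C)[O:1][c:2]1ccccc1Br>>C[N:3]([C:9](C)=[O:1])[c:2]1ccccc1Br`: C2-N3 is made, C2-O1 is broken. As drawn, from left to right, this step is a Chapman rearrangement. The reactant is an aryl imidate. C9 carries a methyl group, a double bond to N3 and a single bond to O1, and O1 links C9 to C2 of a six-membered benzene ring. N3 carries a methyl group of its own, drawn on the same side of that double bond as the methyl group on C9, with O1 on the opposite side. Bromine sits on the ring carbon next to C2, a position ortho to the reacting carbon. The product is an amide, with N3 bonded to three carbons: its methyl group, C9 and C2. O1-C9 rises to a double bond, the carbonyl of the amide, and C9-N3 drops to a single bond. O1 ends up with C9 as its one partner. Neither side carries a formal charge. As its zero a barrier has the reactant at its lowest located minimum; all barriers rest on electronic energies from B3LYP-D3(BJ)/def2-SVP; every structure stays as optimised in the gas phase; a solvent model changes the energy alone. This step has a barrier of 38.6 kcal/mol in the gas phase and one of 37.5 kcal/mol in a conductor-like polarizable continuum model of toluene; the shift with the change of medium is -1.1 kcal/mol. Across the 151 steps counted in this class, the same change of medium shifts the barrier by -1.1 kcal/mol in the median, and by -1.9 kcal/mol to -0.6 kcal/mol in eight of ten; this step, itself counted, lies within that span. Should a further step of the class come up, the estimate of the barrier in the conductor-like model of toluene is the value in the gas phase less 1.1 kcal/mol, the margin being 0.8 kcal/mol, the farthest that the span runs from its median; the margin speaks of the shift alone and leaves open whether the continuum model is right; at 0.8 kcal/mol the margin is over half of the median's 1.1 kcal/mol: the rule says which way the barrier shifts rather than how far. Put to this step, the rule gives 38.6 kcal/mol less 1.1 kcal/mol, or 37.5 kcal/mol: to the tenth the barrier computed in the conductor-like model of toluene; had nothing been taken off, 1.1 kcal/mol would lie between the two.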